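`[CH:9]#[N+:4][S-:1].CO[C:2]1=[CH:6]CCC1=O`

The bonds at stake are C9-C2 and S1-C6, the two that have to be made in `[CH:9]#[N+:4][S-:1].CO[C:2]1=[CH:6]CCC1=O>>CO[C@:2]12C(=O)CC[C@H:6]1[S:1][N:4]=[CH:9]2`. The step drawn here, read from left to right, is a 1,3-dipolar cycloaddition of a nitrile sulfide to an alkene. One reactant, `[CH:9]#[N+:4][S-:1]`, is a chain of three heavy atoms: C9 carries a hydrogen and is triple-bonded to N4, which bears the formal positive charge, and N4 is joined to S1, which bears the formal negative charge. The other reactant, `CO[C:2]1=[CH:6]CCC1=O`, is a five-membered ring. Its double bond joins C2, which carries the methoxy group and stands next to the ketone carbon, to C6, which carries a hydrogen. No bond is drawn as breaking outright. C2-C6 drops to a single bond, and C9-N4 is drawn as a double bond on the right-hand side. The methoxy group stays on C2, and S1 stays joined to N4. Read around the new ring, the atoms run S1, N4, C9, C2, C6. The drawn product holds two five-membered rings that share one bond.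

The structures leave two matters open, and the path is read from the reactant end to the product end to settle them. Throughout, energies are given in electronic energy at B3LYP-D3(BJ)/def2-SVP in the gas phase, unless something else is named, and a barrier is counted from the complex of the two partners. Likewise, charges are IAO charges and bond orders are Wiberg bond orders in the IAO basis.

Where along the path does the transition state lie? The transition state lies at 38% of the stretch of the path in which the bonds change, and judged by how far the bond changes have come, the transition state is early. The path runs in one stage.

How high does the transition state stand? The calculation finds a barrier of 14.3 kcal/mol in electronic energy above the complex of the two partners at B3LYP-D3(BJ)/def2-SVP in the gas phase. Beside it stands a barrier of 17.2 kcal/mol in electronic energy above the complex of the two partners at ωB97M-V/def2-TZVP//B3LYP-D3(BJ)/def2-SVP in the gas phase.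

At the transition state the atoms to watch are C9 with C2 and S1 with C6: 38% into the stretch of the path in which the bonds change, the electronic energy at B3LYP-D3(BJ)/def2-SVP in the gas phase stands at 14.3 kcal/mol above the complex of the two partners; C9-C2 is 2.28 Å long (bond order 0.26), S1-C6 is 2.58 Å long (0.34).

Subsequently the lengths to read are again those of C9-C2 and S1-C6: 99% into that stretch the energy stands at -19.8 kcal/mol; C9-C2 is 1.56 Å long (bond order 0.91), S1-C6 is 2.03 Å long (0.90).

The point at 99% of that stretch is not the path's end: its energy stands 8.0 kcal/mol above the minimum at the product end of the path. The calculation gives a reaction energy in electronic energy between the minima at the two ends of the path at B3LYP-D3(BJ)/def2-SVP in the gas phase that comes to -27.8 kcal/mol. On the same geometries the more reliable ωB97M-V/def2-TZVP gives this step a reaction energy of -37.4 kcal/mol.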